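Let us put the step on the board: `C/[CH:3]=[CH:9]/[CH:4]=[CH:7]/Cl.c1coc([CH:2]=[O:1])n1>>C[C@H:3]1[CH:9]=[CH:4][C@@H:7](Cl)[C@H:2](c2ncco2)[O:1]1`. C3 carries the methyl group and C7 carries the chlorine. C2 is the aldehyde carbon, bonded to the oxazole ring, and O1 is its oxygen. C3 and C7 are the two ends of the chain C3, C9, C4, C7. Reading across the arrow, C7-C2 forms and C3-O1 forms, so a ring of six atoms closes through C3, C9, C4, C7, C2 and O1. In that ring C4-C9 rises to a double bond, while C7-C4, C9-C3 and C2-O1 each drop to a single bond. The step drawn here, read from left to right, is a hetero-Diels-Alder reaction of a diene with a heterodienophile. The saddle point we are looking at is the exo one.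

How high does that saddle point stand? And when we say "the barrier", which number do we mean? We need a convention before we write anything down. Unless something else is named, an energy here is an electronic energy at ωB97M-V/def2-TZVP on geometries from B3LYP-D3(BJ)/def2-SVP in the gas phase and a barrier is counted from the separated molecules. On that footing the calculation gives a 21.5 kcal/mol barrier above the separated molecules, in electronic energy at ωB97M-V/def2-TZVP//B3LYP-D3(BJ)/def2-SVP in the gas phase.

Now let us walk through the kinds of energy, one at a time. The first move away from the bare electronic energy brings in zero-point energy, and there we write down a 23.1 kcal/mol barrier above the separated molecules, in electronic energy with zero-point energy at ωB97M-V/def2-TZVP//B3LYP-D3(BJ)/def2-SVP in the gas phase. Enthalpy comes next, with a 22.3 kcal/mol barrier above the separated molecules, in enthalpy at ωB97M-V/def2-TZVP//B3LYP-D3(BJ)/def2-SVP in the gas phase. For free energy the board shows a 36.6 kcal/mol barrier above the separated molecules, in free energy (harmonic, 1 atm) at ωB97M-V/def2-TZVP//B3LYP-D3(BJ)/def2-SVP in the gas phase. Turning to the low modes, we reach a 37.3 kcal/mol barrier above the separated molecules, in free energy (low modes after Grimme, 1 atm) at ωB97M-V/def2-TZVP//B3LYP-D3(BJ)/def2-SVP in the gas phase.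

That leaves the standard state. The standard state of a free energy for a dissolved species is a chosen reference concentration of that species, at which its free energy is quoted. With harmonic modes we now write a 34.7 kcal/mol barrier above the separated molecules, in free energy (harmonic, 1 M) at ωB97M-V/def2-TZVP//B3LYP-D3(BJ)/def2-SVP in the gas phase. Its partner with the low-mode treatment is a 35.4 kcal/mol barrier above the separated molecules, in free energy (low modes after Grimme, 1 M) at ωB97M-V/def2-TZVP//B3LYP-D3(BJ)/def2-SVP in the gas phase.

What happens if we keep the geometries and change the method? The barrier in electronic energy above the separated molecules in the gas phase, always with the saddle point and the minima on both sides as optimised at B3LYP-D3(BJ)/def2-SVP, comes to 16.0 kcal/mol at B3LYP-D3(BJ)/def2-SVP, 19.8 kcal/mol at M06-2X/6-311+G(d,p), 14.5 kcal/mol at PBE0-D3(BJ)/def2-SVP, 24.3 kcal/mol at ωB97X-D/def2-TZVP and 21.5 kcal/mol at ωB97M-V/def2-TZVP. Let us go along that row one entry at a time. Taking the entries in turn, with B3LYP-D3(BJ)/def2-SVP as the reference, M06-2X/6-311+G(d,p)//B3LYP-D3(BJ)/def2-SVP gives a barrier, counted from the separated molecules, that is 3.8 kcal/mol higher, in electronic energy in the gas phase. Next along the row, with B3LYP-D3(BJ)/def2-SVP as the reference, PBE0-D3(BJ)/def2-SVP//B3LYP-D3(BJ)/def2-SVP gives a barrier, counted from the separated molecules, that is 1.5 kcal/mol lower, in electronic energy in the gas phase. Then, with B3LYP-D3(BJ)/def2-SVP as the reference, ωB97X-D/def2-TZVP//B3LYP-D3(BJ)/def2-SVP gives a barrier, counted from the separated molecules, that is 8.3 kcal/mol higher, in electronic energy in the gas phase.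

Last, we put a continuum around the molecules. We take the polar solvent to begin with: at B3LYP-D3(BJ)/def2-SVP, in electronic energy, a conductor-like polarizable continuum model of acetonitrile in place of the gas phase raises the barrier, counted from the separated molecules, by 1.7 kcal/mol. Its second model reads like this on the board: at B3LYP-D3(BJ)/def2-SVP, in electronic energy, the SMD (solvation model based on density) continuum model of acetonitrile in place of the gas phase raises the barrier, counted from the separated molecules, by 1.5 kcal/mol. Then we turn to the other solvent, where at B3LYP-D3(BJ)/def2-SVP, in electronic energy, a conductor-like polarizable continuum model of toluene in place of the gas phase moves the barrier, counted from the separated molecules, by 0.9 kcal/mol: the two values count as about the same. Its second model completes the set: at B3LYP-D3(BJ)/def2-SVP, in electronic energy, the SMD (solvation model based on density) continuum model of toluene in place of the gas phase raises the barrier, counted from the separated molecules, by 1.2 kcal/mol.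

Where does the step lead? The path has a reaction energy that comes to -20.9 kcal/mol between the minima at the two ends of the path, in electronic energy at B3LYP-D3(BJ)/def2-SVP in the gas phase. It also has a reaction energy that comes to -26.7 kcal/mol between the minima at the two ends of the path, in electronic energy at ωB97M-V/def2-TZVP//B3LYP-D3(BJ)/def2-SVP in the gas phase.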